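Question: at the saddle point of `N[C:8](N)=[C:2](N)N[CH:9]=O>>N[CH:8](N)[C@:2]1(N)N[C:9]1=O` the bonds change in a ring of four reacting atoms, C2, C8, H9 and C9, so what happens to those bonds, and what margin does the barrier of this step call for on a further step of the class? Sorted by what happens to the bonds, this step stands with steps that start from one molecule, from a public data set, recomputed at one level, in which likewise a carbon-carbon bond forms, a carbon-hydrogen bond forms, a carbon-hydrogen bond breaks and a carbon-carbon double bond becomes a single bond. Of a structure only the changing bonds, and which of them have an atom in common, decide on membership; 9 non-hydrogen atoms is the largest member's size. The reactant is a single open-chain alkene with a double bond between C8 and C2. C8 bears two amino groups. C2 bears one amino group and the nitrogen of a formamide unit, and the carbon of that unit, C9, carries the carbonyl oxygen and H9. In the step, C9-H9 breaks and C8-H9 forms, which places H9 on the alkene carbon that bears the two amino groups. C2 and C9 are already linked through the formamide nitrogen, so the new bond C2-C9 closes a ring. C2-C8 drops to a single bond. The product holds a three-membered ring of C2, C9 and that nitrogen, with the carbonyl oxygen on C9. C2 now bears four single bonds, to its amino group, the ring nitrogen, C9 and C8, and C8 bears the former H9, two amino groups and C2. Measured from the minimum at the reactant end of the path, the two barriers share one level, B3LYP-D3(BJ)/def2-SVP in the gas phase, which also gave geometries and harmonic frequencies; in this class one molecule passes through the saddle point. The zero-point energy is the vibrational energy left at absolute zero; the saddle point's share less the starting point's is added to the electronic barrier. This step's barrier goes from 89.7 kcal/mol in electronic energy to 85.2 kcal/mol with zero-point energy: by -4.5 kcal/mol. The class is counted over 53 steps: their median correction is -3.5 kcal/mol, and four in five of them fall between -4.1 kcal/mol and -2.7 kcal/mol; the step told here lies under that range. With 3.5 kcal/mol taken off, the electronic barrier met the barrier with zero-point energy within 0.8 kcal/mol in at least four of five counted steps; the same serves for a further step of the class. Here: 86.2 kcal/mol with the median correction, 85.2 kcal/mol by the calculation: 1.0 kcal/mol apart, outside the margin.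

How often such an estimate holds was counted on some computed cases of the class; for further cases it may hold less often.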